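Question: how high is the barrier for the ring closure `C[N-:7][N+:1]#[C:3]C(F)(F)F.CNC(=O)[CH:6]=[CH2:5]>>CNC(=O)[C@@H:6]1[C:3](C(F)(F)F)=[N:1][N:7](C)[CH2:5]1`, and what does its transition state look like?

The forecaster could see the two drawn structures, the list of bonds that change, the level and the medium; it could see no number of the calculation. To name the molecules, partner A is `C[N-:7][N+:1]#[C:3]C(F)(F)F`, which bears N1, C3 and N7, and partner B is `[CH2:5]=[CH:6]C(=O)NC`, which bears C5 and C6. As drawn, N7 bears a methyl group and a formal negative charge, N1 a formal positive charge, and C3 a trifluoromethyl group. C6 bears the amide group, and C5 is the methylene end of the double bond. C3-C6 forms and N7-C5 forms, so a pyrazoline ring of five atoms closes.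

The forecaster reasoned that the trifluoromethyl group would pull electron density out of the dipole and make C3 a poorer nucleophile. It reasoned that the reactive character would shift toward N7. The forecaster thought that the amide group would leave the alkene short of electrons, with C5 expected to be the more electrophilic carbon. From this the forecaster expected N7-C5 to be the shorter of the two new contacts at the saddle point and C3-C6 the longer. On the barrier, the forecaster argued that two partners both short of electrons should be poorly matched. It expected the pairing of C3 with the substituted carbon C6 to add cost, so the barrier should lie above that of an ordinary addition of such a dipole. The forecaster thought, all the same, that dipoles of this kind would remain quite reactive. On the look of the saddle point, the forecaster reasoned that ring formation should release a great deal of energy. It therefore expected the top of the path to be reached while both new bonds would still be long.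

Now the calculation, geometry before energy. At the saddle point the reacting atoms form a ring of five atoms, with partner B s-cis. The optimised structure has a C3-C6 distance of 2.40 Å at the transition state. For this carbon-carbon contact, the forecast of 2.30 Å for C3-C6 was 0.10 Å too short, which counts as a hit. The second contact comes out as an N7-C5 distance of 2.36 Å. The forecast of 2.20 Å for N7-C5 was 0.16 Å too short.

How far have the bonds come at that point? A word on the measures used: charges are IAO charges and bond orders are Wiberg bond orders in the IAO basis, at B3LYP-D3(BJ)/def2-SVP. In these terms C3-C6 has made 21% of its change in bond order at the transition state, and N7-C5 has made 22% of its change in bond order. As to where the saddle point lies along the path, the blind forecast that the transition state would be early holds: the transition state is early.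

There remains the energy, and its convention comes with it: barriers are counted from the complex of the two partners; unless something else is named they are given in electronic energy, in the gas phase, at ωB97M-V/def2-TZVP//B3LYP-D3(BJ)/def2-SVP. The climb from there to the saddle point is an 8.8 kcal/mol barrier in electronic energy above the complex of the two partners at ωB97M-V/def2-TZVP//B3LYP-D3(BJ)/def2-SVP in the gas phase. Against this number, the blind forecast of 14.0 kcal/mol for the barrier in electronic energy above the complex of the two partners at ωB97M-V/def2-TZVP//B3LYP-D3(BJ)/def2-SVP in the gas phase was 5.2 kcal/mol too high.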